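`CC[C:1](=[CH2:8])[CH:2]=[O:9].C1C[CH:7]=[CH:6]O1>>CC[C:1]1=[CH:2][O:9][C@@H:7]2CCO[C@@H:6]2[CH2:8]1`

`Cl[C:1](=[CH2:8])[CH:2]=[O:9].C1C[CH:7]=[CH:6]O1>>Cl[C:1]1=[CH:2][O:9][C@H:7]2CCO[C@H:6]2[CH2:8]1`

The pair shown is made of two reactions of a single class: from left to right as drawn, a hetero-Diels-Alder reaction of a heterodiene with an alkene each time.

The ethyl member and the chloro member share one molecule on the left-hand side: a five-membered ring of four carbons and one oxygen, in which C6 and C7 are joined by a double bond and C6 carries the ring oxygen. Its partner on that side is, in each member, an open chain in which a double bond joins C8 to C1, a single bond joins C1 to C2, and a double bond joins C2 to O9. The right-hand side holds one molecule with two fused rings: the five-membered ring and a new six-membered ring of C1, C2, O9, C7, C6 and C8. Two bonds stand only on the right-hand side: C8-C6 and O9-C7. No link between two atoms is gone outright. C8-C1, C2-O9 and C6-C7 each drop to a single bond, and C1-C2 rises to a double bond. The one group that is changed is the ethyl group of the ethyl member and the chlorine atom of the chloro member. On both sides it stands on C1, an atom whose bonds change, and C1 is bonded to C8, one end of a new bond.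

What is compared throughout is the reaction energy at B3LYP-D3(BJ)/def2-SVP in the gas phase; a difference of 1.0 kcal/mol or less is too close to call; above that, the lower reaction energy is the more negative or less positive one; the structures of reactants and products were optimised once, at B3LYP-D3(BJ)/def2-SVP, and their harmonic frequencies come from that level too; a reaction energy is, for both members, the difference between the separate, relaxed molecules of the two sides, left-hand side subtracted from right-hand side; each free energy is that of ideal gases at 1 atm and 298.15 K; both reactions join two molecules into one; the entropy lost with the free motion of two molecules enters only the free energy, with a plus sign.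

In electronic energy the reaction energy of the ethyl member is -28.9 kcal/mol and that of the chloro member -31.8 kcal/mol: a difference of 2.9 kcal/mol, and the chloro member lies lower.

Taken in free energy, the reaction energy is -10.2 kcal/mol in the ethyl member's case and -12.7 kcal/mol in the chloro member's: a difference of 2.5 kcal/mol, and the chloro member lies lower.

Subtracting the ethyl member's reaction energy from the chloro member's gives the energy of a formal exchange: the chloro member's reaction forwards, the ethyl member's backwards.

Between electronic energy and free energy the shifts in reaction energy are +18.7 kcal/mol for the ethyl member, +19.1 kcal/mol for the chloro member; the difference was -2.9 kcal/mol and becomes -2.5 kcal/mol: a change of 0.4 kcal/mol.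

For 112 pairs from 141 reactions of the class, the median shift of a reaction energy is 19.0 kcal/mol in size, the median change of a difference 0.2 kcal/mol; eight in ten differences change by 0.4 kcal/mol or less; 76 pairs can be ranked in electronic energy, and in free energy the ranking is unchanged in 69, reversed in none and lost, as too close, in 7; that count includes this pair.

Looking ahead to the next pair of this class, no correction is applied: the difference in electronic energy is taken over in free energy, and eight times out of ten that misses by 0.4 kcal/mol or less; the ranking is kept in 69 of 76 ranked pairs; for a single reaction energy the median shift is 19.0 kcal/mol, two times the difference's 0.2 kcal/mol or more; the counts compare one setting with the other and give no verdict on the harmonic treatment.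

For this pair the rule is off by 0.4 kcal/mol, a miss within the 0.4 kcal/mol that covers eight pairs in ten; the ranking is the same both times: the chloro member lies lower in electronic energy and in free energy.

How often such an estimate holds was counted on some computed cases of the class; for further cases it may hold less often.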